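Good morning, everyone. Begin at the reactant end of the path, where every bond is still as drawn: `O=C(C(F)(F)F)[C:4]1=[CH:1][CH2:13][CH2:7][CH:6]=[CH:3]1.[CH2:9]=[CH2:8]>>O=C(C(F)(F)F)[c:4]1[cH:1][cH:13][cH:7][cH:6][cH:3]1.[CH3:9][CH3:8]`. The step drawn here, read from left to right, is a transfer of two hydrogens from a dihydroarene to an alkene, drawn as one step.

What do you have at this end? There are two molecules. One is a six-membered carbon ring, `O=C([C:4]1=[CH:1][CH2:13][CH2:7][CH:6]=[CH:3]1)C(F)(F)F`, and the other is ethene, `C=C`. Walk around the ring and you meet C4, C1, C13, C7, C6, C3 and then C4 again. C4-C1 and C6-C3 are the double bonds of the ring as drawn. C13 and C7 are neighbouring methylene carbons. Each has two hydrogens, and the ones to watch are H13 on C13 and H7 on C7.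

What else stands on this ring? C4 bears a trifluoroacetyl group, a carbonyl carbon carrying a trifluoromethyl group. C1 stands between C4 and C13, while C6 and C3 stand between C7 and C4. C7 therefore lies across the ring from C4. And the ethene? C9 and C8 are joined by a double bond, and each carries two hydrogens.

Now, which bonds have to change? Follow H13 and H7. H13-C13 breaks and H13-C9 forms. C7-H7 breaks and H7-C8 forms. That makes two bonds that form and two that break, and the two carbons of ethene each receive one hydrogen. C9-C8 drops to a single bond, which gives ethane, `CC`.

What becomes of the ring? C13-C7 gains double-bond character, and so do C13-C1 and C7-C6. C4-C1 and C6-C3, the double bonds of the reactant, become bonds of a benzene ring. The product ring is `O=C([c:4]1[cH:1][cH:13][cH:7][cH:6][cH:3]1)C(F)(F)F`, and the trifluoroacetyl group still stands on C4. All of these changes belong to the same step, and you now have both ends of the path in front of you.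

Counted from the complex of the two partners, the energies are electronic, at B3LYP-D3(BJ)/def2-SVP in the gas phase; how far a bond has come is measured by the share made of its change in Wiberg bond order from end to end of the path. The barrier comes to 26.8 kcal/mol, the reaction energy to -41.6 kcal/mol. The saddle point in numbers: H13-C9 1.43 Å (bond order 0.41), H7-C8 1.50 Å (bond order 0.34), H13-C13 1.33 Å (bond order 0.51) and C7-H7 1.27 Å (bond order 0.59). The 33 steps of its class, computed alike, have a median of 40% for how far the four forming and breaking bonds have come at the saddle point, and eight of ten lie between 39% and 41%; here it is 40% on the mean: this step lies at that median. Up to a reaction energy of -39.0 kcal/mol, their median, these steps make up the more downhill half, with saddle points at a median of 40%; the other half at 41%: within a point of each other: in this class the two halves do not part; this step is of the more downhill half. Its class beside two others computed alike, in the order of their median reaction energies; each gives that median and the median of how far the bonds have come at the saddle points: this step's own class, 33 steps: -39.0 kcal/mol, 40%; 57 steps of the kind a 1,3-dipolar cycloaddition of a nitrone to a nitrile: -16.6 kcal/mol, 40%; 50 steps of the kind a 1,2-shift of silicon from carbon to oxygen in an acylsilane: +32.5 kcal/mol, 56%. On a next step of this step's class allow for one point to either side of the class's median: eight of ten or more of its steps lie within that. With the geometries unchanged, a better level, ωB97M-V/def2-TZVP, gives this step a barrier of 36.2 kcal/mol.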